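Two new bonds have to be made in `[CH:8]#[N+:1][CH2-:5].C[Si](C)(C)[C:9]#[CH:4]>>C[Si](C)(C)[C:9]1=[CH:4][CH:8]=[N:1][CH2:5]1`: C8-C4 and C5-C9, and the drawing breaks none. Each of them joins a carbon of one molecule to a carbon of the other, and nitrogen takes part in neither.

On the left stands `[CH:8]#[N+:1][CH2-:5]`, three heavy atoms in a row. C8 carries one hydrogen and is joined to N1 by a triple bond. N1 carries the formal plus charge, and C5, a methylene end, carries the formal minus charge. Its partner is `[CH:4]#[C:9][Si](C)(C)C`. C9 bears the trimethylsilyl group, C4 bears a hydrogen, and these two carbons share a triple bond.

The right side joins C8 to C4 and C5 to C9, so a ring closes. The ring of `C[Si](C)(C)[C:9]1=[CH:4][CH:8]=[N:1][CH2:5]1` has five atoms. In the drawing, the trimethylsilyl group stays on C9, and C4-C9 is a double bond where the alkyne has a triple bond. N1 stands between C8 and C5, with a double bond to C8 and no formal charge. C5 keeps both of its hydrogens.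

The step drawn here, read from left to right, is a 1,3-dipolar cycloaddition of a nitrile ylide to an alkyne.

For the numbers that come next, unless something else is named, an energy here is an electronic energy at B3LYP-D3(BJ)/def2-SVP in the gas phase, and a barrier is counted from the complex of the two partners. For the bonds, the bond orders are of Wiberg's kind, in the IAO basis and the charges are IAO charges.

Take C8 with C4 and C5 with C9, and read the distances between them. The point at 1% of the stretch of the path in which the bonds change has an electronic energy at B3LYP-D3(BJ)/def2-SVP in the gas phase of 4.5 kcal/mol above the complex of the two partners, with 2.69 Å for C8-C4 (bond order 0.07), 2.85 Å for C5-C9 (0.05).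

How high is the barrier? The calculation arrives at a barrier in electronic energy above the complex of the two partners at B3LYP-D3(BJ)/def2-SVP in the gas phase that comes to 8.2 kcal/mol. Beside it stands a barrier in electronic energy above the complex of the two partners at ωB97M-V/def2-TZVP//B3LYP-D3(BJ)/def2-SVP in the gas phase that comes to 10.0 kcal/mol.

Where does the transition state lie? The transition state is reached at 26% of the stretch of the path in which the bonds change.

How far have the two forming bonds come at that point? At the transition state the two forming bonds stand, on average, at 20% of their change in bond order; under 40% counts as early and over 60% as late, so it is early; the per cent of the stretch measures something else, the place on the way.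

The path runs in one stage.

What do C8-C4 and C5-C9 look like in the middle of the stretch? The point at 50% of the stretch of the path in which the bonds change has an electronic energy at B3LYP-D3(BJ)/def2-SVP in the gas phase of 1.9 kcal/mol below the complex of the two partners, with 2.03 Å for C8-C4 (bond order 0.60), 2.36 Å for C5-C9 (0.49).

From the point at 50% of that stretch the energy has 81.2 kcal/mol yet to fall to the minimum at the product end of the path. The step as a whole carries a -83.1 kcal/mol reaction energy in electronic energy between the minima at the two ends of the path at B3LYP-D3(BJ)/def2-SVP in the gas phase.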